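The drawing has one molecule on the left and two on the right: `C[Se@@:1](=[O:8])[C@H:2]1CCC[CH2:9]1>>C[Se:1][OH:8].C1C[CH:2]=[CH:9]C1`. As drawn, from left to right, this step is a selenoxide syn elimination.

The left-hand molecule is a saturated five-membered carbon ring with one selenium substituent. Se1 bears three groups as drawn: a methyl group, O8 on a double bond, and the ring carbon C2. Selenium also carries a stereo mark in the drawing, and neither molecule on the right has one. C2 holds one hydrogen, and its two ring neighbours are C9 and an unlabelled methylene group. C9 is itself a ring methylene group, bonded to C2 and to a further ring methylene, and one of its two hydrogens is named H9. The oxygen and the selenium are the only atoms in the molecule other than carbon and hydrogen, and both lie on the C2 side of the ring. C9 has no substituent of its own. The remaining ring carbons are plain methylene groups that appear on no list of changing bonds, and the methyl group stays on selenium. The molecule carries no formal charge.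

Five bonds change in the same step. H9-C9 breaks and H9-O8 forms, so the named hydrogen ends up on oxygen. C2-Se1 breaks, so the selenium group parts from the ring. C9-C2 rises to a double bond, and Se1-O8 drops to a single bond. The new ring is a five-membered carbon ring with one double bond, each of its two alkene carbons bearing a single hydrogen. The second product is a small open molecule in which selenium bears the methyl group and a hydroxyl group.

Both barriers count from the reactant at its lowest located minimum, at B3LYP-D3(BJ)/def2-SVP in the gas phase, with geometries and harmonic frequencies of that level; in this class one molecule passes through the saddle point. Added here is the change in zero-point energy, the energy that a molecule's vibrations keep even at absolute zero. This reaction's barrier: 16.9 kcal/mol in electronic energy, 13.3 kcal/mol with zero-point energy; the correction is -3.6 kcal/mol. 69 reactions of the class are counted: their median correction is -3.6 kcal/mol, and four of five run from -3.9 kcal/mol to -3.3 kcal/mol. What to try on a further reaction of the class: take off 3.6 kcal/mol, allow a margin of 0.3 kcal/mol; at least four cases in five stayed inside that. 16.9 kcal/mol less 3.6 kcal/mol leaves 13.3 kcal/mol; computed: 13.3 kcal/mol; the gap, 0.0 kcal/mol, lies inside the margin.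

How often such an estimate holds was counted on some computed cases of the class; for further cases it may hold less often.

On the same geometries the more reliable ωB97M-V/def2-TZVP gives this step an electronic barrier of 24.5 kcal/mol.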